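Start with the groups at the reacting atoms in `C[S@@:6](=[O:7])[C:4](C)(Cc1cccnc1)[CH3:1]>>C[S:6][OH:7].C[C:4](Cc1cccnc1)=[CH2:1]`. S6 carries a methyl group and O7, and its third bond goes to C4. C4 has no hydrogen: its four bonds go to S6, to C1, to a second methyl group and to a methylene that links it to a pyridine ring, at the ring carbon two bonds away from the ring nitrogen. C1 is itself a methyl carbon, and H1 is one of its three hydrogens. Read along the chain, the reacting atoms run H1, C1, C4, S6, O7. As drawn, from left to right, this step is a sulfoxide syn elimination.

The left side is one molecule, the sulfoxide `C[S@@:6](=[O:7])[C:4](C)([CH3:1])Cc1cccnc1`, with a stereocentre at sulfur as drawn. The right side is two molecules. One is the small sulfur compound `C[S:6][OH:7]`: a methyl group and O7 on S6, the former H1 on O7, and a single bond between sulfur and oxygen. The other is the alkene `[CH2:1]=[C:4](C)Cc1cccnc1`, with C1 as the methylene end of its double bond. New on the product side is H1-O7. Gone are H1-C1 and C4-S6. H1 passes from C1 to O7. C1-C4 rises to a double bond.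

By reaction energy is meant the difference between the separate, relaxed molecules of the two sides; all energies are electronic energies in the gas phase; one set of geometries, optimised at B3LYP-D3(BJ)/def2-SVP, serves both levels. From B3LYP-D3(BJ)/def2-SVP to B3LYP-D3(BJ)/def2-TZVP this step's reaction energy goes from 13.7 kcal/mol to 17.4 kcal/mol: a shift of +3.7 kcal/mol. Over 121 counted steps of this class, the same change of level shifts the reaction energy by +4.7 kcal/mol in the median, by +2.9 kcal/mol to +6.1 kcal/mol in eight of ten; this step, not one of those counted, lies inside that span. For a further step in this class, the reaction energy at B3LYP-D3(BJ)/def2-TZVP is estimated as the one at B3LYP-D3(BJ)/def2-SVP plus 4.7 kcal/mol, allowing 1.8 kcal/mol, that span's farthest reach from its median; that margin is on the change of level alone. On this step: 13.7 kcal/mol plus 4.7 kcal/mol gives 18.4 kcal/mol; the calculation at B3LYP-D3(BJ)/def2-TZVP has 17.4 kcal/mol; the difference, 1.0 kcal/mol, is inside the margin; without the median shift the two values lie 3.7 kcal/mol apart.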